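`[H]/[O+:1]=[C-:7]/[CH:5]1C(=O)O[C:8]1(C)C`

Let us start with the bonds, class. C8-C7 forms and C8-C5 breaks, and that is the whole skeleton of the step. Look at the starting structure `[H]/[O+:1]=[C-:7]/[CH:5]1C(=O)O[C:8]1(C)C`. C5 is a ring carbon of a four-membered lactone, C8 is its ring neighbour carrying the two methyl groups and the ring oxygen, and C7 hangs outside the ring on C5, drawn with a negative formal charge next to a positively charged O1 that bears a hydrogen. What happens to C8? It lets go of C5 and takes hold of C7, the atom next door. C7 thereby enters the ring, so the four-membered ring becomes the five-membered ring of `C[C:8]1(C)OC(=O)[CH:5]=[C:7]1[OH:1]`. In the drawn product C7-O1 drops to a single bond, leaving a plain hydroxyl group, and C7-C5 rises to a double bond. The formal charges are gone.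

Which atoms are involved at the saddle point? C5, C7 and C8, and there the reacting atoms form a ring of three atoms. The saddle point and the minima on both sides of it were optimised at B3LYP-D3(BJ)/def2-SVP; every other level you will hear about is a single point on those geometries.

Now you can put the questions. How high is the barrier for this shift of C8? How does the number move when the level changes? And what does the step release?

You need a convention before any energy is named: energies are given in electronic energy at B3LYP-D3(BJ)/def2-SVP in the gas phase, unless something else is named, and a barrier is counted from the minimum at the reactant end of the path. For the geometry's own level the calculation gives a 26.5 kcal/mol barrier in electronic energy above the minimum at the reactant end of the path at B3LYP-D3(BJ)/def2-SVP in the gas phase. Take away the dispersion term and keep the basis set, and the calculation gives a 27.1 kcal/mol barrier in electronic energy above the minimum at the reactant end of the path at B3LYP/def2-SVP//B3LYP-D3(BJ)/def2-SVP in the gas phase. What about the other two levels? One of them yields a 26.2 kcal/mol barrier in electronic energy above the minimum at the reactant end of the path at M06-2X/def2-TZVP//B3LYP-D3(BJ)/def2-SVP in the gas phase. The other yields a 27.6 kcal/mol barrier in electronic energy above the minimum at the reactant end of the path at ωB97M-V/def2-TZVP//B3LYP-D3(BJ)/def2-SVP in the gas phase.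

Next come the reaction energies, in the same order. The calculation gives a reaction energy of -65.4 kcal/mol in electronic energy between the minima at the two ends of the path at B3LYP-D3(BJ)/def2-SVP in the gas phase. Then it gives a reaction energy of -64.4 kcal/mol in electronic energy between the minima at the two ends of the path at B3LYP/def2-SVP//B3LYP-D3(BJ)/def2-SVP in the gas phase. After that you find a reaction energy of -64.8 kcal/mol in electronic energy between the minima at the two ends of the path at M06-2X/def2-TZVP//B3LYP-D3(BJ)/def2-SVP in the gas phase, and finally a reaction energy of -61.3 kcal/mol in electronic energy between the minima at the two ends of the path at ωB97M-V/def2-TZVP//B3LYP-D3(BJ)/def2-SVP in the gas phase.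

Now set each barrier against that of the geometry's own level. According to the calculation, in electronic energy in the gas phase, the change from B3LYP-D3(BJ)/def2-SVP to B3LYP/def2-SVP//B3LYP-D3(BJ)/def2-SVP moves the barrier, counted from the minimum at the reactant end of the path, by 0.6 kcal/mol, which counts as about the same. Likewise, in electronic energy in the gas phase, the change from B3LYP-D3(BJ)/def2-SVP to M06-2X/def2-TZVP//B3LYP-D3(BJ)/def2-SVP moves the barrier, counted from the minimum at the reactant end of the path, by 0.3 kcal/mol, which counts as about the same. And for the remaining level, in electronic energy in the gas phase, the change from B3LYP-D3(BJ)/def2-SVP to ωB97M-V/def2-TZVP//B3LYP-D3(BJ)/def2-SVP raises the barrier, counted from the minimum at the reactant end of the path, by 1.1 kcal/mol.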